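`CC(=O)N1[CH2:3][CH:1]=[C:9]([Si](C)(C)C)[CH2:5]1`

The question is how high the barrier of this step stands and how that number depends on the choices behind it.

The ring nitrogen carries an acetyl group and sits between C3 and C5, the two carbons that hold H3 and H5. C3 is bonded to C1, C5 is bonded to C9, and C9 bears a trimethylsilyl group. C1 and C9 share the double bond of the ring.

The step is `CC(=O)N1[CH2:3][CH:1]=[C:9]([Si](C)(C)C)[CH2:5]1>>CC(=O)n1[cH:3][cH:1][c:9]([Si](C)(C)C)[cH:5]1.[H][H]`.

The step drawn here, read from left to right, is a loss of dihydrogen from a five-membered ring (a 1,4-elimination across the ring).

The bonds H3-C3 and C5-H5 break, and H3-H5 forms. As drawn, C1-C9 drops to a single bond, while C3-C1 and C9-C5 each rise to a double bond.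

One would expect the two hydrogens to have to lean toward each other across the ring. Two strong carbon-hydrogen bonds should also break at once. The forecaster reasoned that the stabilisation gained in the product would be only partly present at the saddle point. The forecaster concluded that these costs would make the barrier high. For the reaction energy, the forecaster judged that the ring would gain limited stabilisation. It reasoned that the acetyl group would trim this gain further. The step should therefore come out uphill in electronic energy.

What follows is electronic energy at ωB97M-V/def2-TZVP on geometries from B3LYP-D3(BJ)/def2-SVP in the gas phase, with each barrier counted from the reactant at its lowest located minimum, wherever nothing else is named.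

The calculation gives this step a barrier that comes to 59.8 kcal/mol above the reactant at its lowest located minimum, in electronic energy at ωB97M-V/def2-TZVP//B3LYP-D3(BJ)/def2-SVP in the gas phase.

The blind forecast of 49.0 kcal/mol for the barrier in electronic energy above the reactant at its lowest located minimum at ωB97M-V/def2-TZVP//B3LYP-D3(BJ)/def2-SVP in the gas phase lies 10.8 kcal/mol under the calculated value.

A second count starts from the path itself and yields a barrier that comes to 59.8 kcal/mol above the minimum at the reactant end of the path, in electronic energy at ωB97M-V/def2-TZVP//B3LYP-D3(BJ)/def2-SVP in the gas phase.

Turning to the level of theory, one set of structures, the saddle point and the minima on both sides as optimised at B3LYP-D3(BJ)/def2-SVP, gives a barrier in electronic energy above the reactant at its lowest located minimum in the gas phase of 57.1 kcal/mol at B3LYP-D3(BJ)/def2-SVP, 61.6 kcal/mol at B3LYP/6-31G(d), 60.1 kcal/mol at B3LYP-D3(BJ)/6-31G(d) and 59.8 kcal/mol at ωB97M-V/def2-TZVP. Level by level, in electronic energy in the gas phase, the change from B3LYP-D3(BJ)/def2-SVP to B3LYP/6-31G(d)//B3LYP-D3(BJ)/def2-SVP raises the barrier, counted from the reactant at its lowest located minimum, by 4.5 kcal/mol. Likewise, in electronic energy in the gas phase, the change from B3LYP-D3(BJ)/def2-SVP to B3LYP-D3(BJ)/6-31G(d)//B3LYP-D3(BJ)/def2-SVP raises the barrier, counted from the reactant at its lowest located minimum, by 3.0 kcal/mol.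

The continuum media come last. With acetonitrile, at B3LYP-D3(BJ)/def2-SVP, in electronic energy, a conductor-like polarizable continuum model of acetonitrile in place of the gas phase raises the barrier, counted from the reactant at its lowest located minimum, by 1.1 kcal/mol; at B3LYP-D3(BJ)/def2-SVP, in electronic energy, the SMD (solvation model based on density) continuum model of acetonitrile in place of the gas phase moves the barrier, counted from the reactant at its lowest located minimum, by 0.6 kcal/mol: the two values count as about the same. With toluene, at B3LYP-D3(BJ)/def2-SVP, in electronic energy, a conductor-like polarizable continuum model of toluene in place of the gas phase moves the barrier, counted from the reactant at its lowest located minimum, by 0.5 kcal/mol: the two values count as about the same; at B3LYP-D3(BJ)/def2-SVP, in electronic energy, the SMD (solvation model based on density) continuum model of toluene in place of the gas phase moves the barrier, counted from the reactant at its lowest located minimum, by 0.4 kcal/mol: the two values count as about the same.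

The path ends with a reaction energy of 14.8 kcal/mol between the minima at the two ends of the path, in electronic energy at ωB97M-V/def2-TZVP//B3LYP-D3(BJ)/def2-SVP in the gas phase. Its end minima also show a reaction energy of 13.6 kcal/mol between the minima at the two ends of the path, in electronic energy at B3LYP-D3(BJ)/def2-SVP in the gas phase. The separated molecules give a reaction energy of 16.2 kcal/mol between the separate, relaxed molecules of the two sides, in electronic energy at ωB97M-V/def2-TZVP//B3LYP-D3(BJ)/def2-SVP in the gas phase. The blind forecast of 4.0 kcal/mol for the reaction energy in electronic energy between the separate, relaxed molecules of the two sides at ωB97M-V/def2-TZVP//B3LYP-D3(BJ)/def2-SVP in the gas phase lies 12.2 kcal/mol under the calculated value.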